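`C[CH:1]([CH:8]=O)[C:2](O)(O)[OH:3]`

I start with the ring. Four atoms carry everything: C1, C2, O3 and C8. In the reactant `C[CH:1]([CH:8]=O)[C:2](O)(O)[OH:3]` three sides of that ring are already bonds. C1 is joined to C2, C2 holds O3, and C1 holds C8. The fourth side, from C8 across to O3, is open.

Now I read the groups. C1 bears a methyl group, a hydrogen and the aldehyde carbon C8. C2 bears three hydroxyl groups, and O3 is the oxygen of one of them. The products are `C[CH:1]=[C:2](O)O` and `O=[CH:8][OH:3]`. I go through the bonds one by one. C8-O3 forms. C1-C8 breaks. C2-O3 breaks. C2-C1 rises to a double bond. The aldehyde carbon leaves C1 and takes a hydroxyl group from C2 with it. I commit to that bookkeeping and move on.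

What is open? Which of the three bonds moves when? Where on the path is the top? How high is it?

I need conventions for what comes next. For the bonds, bond orders are Wiberg bond orders in the IAO basis. For the energies, unless something else is named, an energy here is an electronic energy at B3LYP-D3(BJ)/def2-SVP in the gas phase, and a barrier is counted from the minimum at the reactant end of the path.

I walk from the reactant end. At my opening stop I look at the open side of the ring, and I check the two bonds that have to go. In the calculation, 25% into the stretch of the path in which the bonds change, the electronic energy at B3LYP-D3(BJ)/def2-SVP in the gas phase stands at 32.7 kcal/mol above the minimum at the reactant end of the path; C8-O3 is 1.92 Å long (bond order 0.27), C1-C8 is 1.56 Å long (0.91), C2-O3 is 1.76 Å long (0.62).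

I keep those three bonds in view. The next thing I want is the position of the top. The computed path answers that: the transition state lies at 50% of the stretch of the path in which the bonds change.

How high is that top? The path's own level gives a barrier of 47.1 kcal/mol in electronic energy above the minimum at the reactant end of the path at B3LYP-D3(BJ)/def2-SVP in the gas phase. A single-point energy on the same geometries yields a barrier of 50.2 kcal/mol in electronic energy above the minimum at the reactant end of the path at ωB97M-V/def2-TZVP//B3LYP-D3(BJ)/def2-SVP in the gas phase.

Now the far side of the top. Here I look at what still ties C8 to C1, and at what remains between C2 and O3. I also look again at the bond from C8 to O3. On the way to the products, 75% into the stretch of the path in which the bonds change, the electronic energy at B3LYP-D3(BJ)/def2-SVP in the gas phase stands at 36.8 kcal/mol above the minimum at the reactant end of the path; C8-O3 is 1.43 Å long (bond order 0.90), C1-C8 is 1.91 Å long (0.42), C2-O3 is 2.41 Å long (0.02).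

The reader can set the two stops side by side. I do not do it for them.

One question is left, the one on sequence. Do the changes in the ring go together or one after the other? I ask it for the carbon-carbon bond against each of the two carbon-oxygen bonds in the ring. Against the new bond, along the path C1-C8 lags behind C8-O3. Against the other breaking bond, along the path C1-C8 lags behind C2-O3.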